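`C[N+:7](=[CH2:5])[N-:8]C(=O)C(F)(F)F.Fc1cc(F)cc([C:4]#[CH:9])c1>>C[N:7]1[CH2:5][CH:9]=[C:4](c2cc(F)cc(F)c2)[N:8]1C(=O)C(F)(F)F`

`COC(=O)[N-:8][N+:7](C)=[CH2:5].Fc1cc(F)cc([C:4]#[CH:9])c1>>COC(=O)[N:8]1[N:7](C)[CH2:5][CH:9]=[C:4]1c1cc(F)cc(F)c1`

The pair shown is made of two reactions of a single class: each time, from left to right as drawn, a 1,3-dipolar cycloaddition of an azomethine imine to an alkyne.

One group separates the two reactions: the trifluoromethyl member carries a trifluoromethyl group on its carbonyl carbon, and the methoxy member carries a methoxy group there. The left-hand side of each reaction holds two separate molecules. In the azomethine imine, the methylene carbon C5 is double-bonded to N7, which bears a methyl group and a formal positive charge. N7 is also bonded to N8, which bears the carbonyl group and a formal negative charge. In the alkyne, C9 bears a hydrogen atom and is triple-bonded to C4, which bears a difluorophenyl ring. The right-hand side of each reaction holds one neutral molecule, built around a five-membered ring of two nitrogen atoms and three carbon atoms. Both nitrogen atoms have lost their formal charges. The right-hand side has two bonds that the left-hand side lacks: C5-C9 and N8-C4. Two bonds lose order: C5-N7 drops to a single bond, and C9-C4 drops to a double bond. The carbonyl carbon is bonded to N8, one of the atoms whose bonds change, on both sides of each reaction. The changed group stands one atom beyond N8, on that carbonyl carbon, and on the right-hand side it lies outside the ring.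

Lower means further towards the negative; at 1.0 kcal/mol or less apart, two reaction energies are too close to call; reactants and products keep their gas-phase structures, and the solvent model is applied to these in a single-point calculation; the reaction energies compared are electronic ones, from the single level B3LYP-D3(BJ)/def2-SVP; either member's reaction energy is a difference between the separate, relaxed molecules of the two sides: right-hand side less left-hand side. The trifluoromethyl member's reaction energy in the gas phase amounts to -59.9 kcal/mol, the methoxy member's to -66.8 kcal/mol, so that the methoxy member lies 6.9 kcal/mol lower. Taken in a conductor-like polarizable continuum model of toluene, the reaction energy is -57.0 kcal/mol in the trifluoromethyl member's case and -63.9 kcal/mol in the methoxy member's: the methoxy member is lower in reaction energy by 6.9 kcal/mol. The difference, the methoxy member's reaction energy less the trifluoromethyl member's, is what a formal exchange would cost or give: the methoxy member's reaction forwards together with the trifluoromethyl member's backwards. The step from the gas phase to the conductor-like model of toluene changes the reaction energy of the trifluoromethyl member by +2.9 kcal/mol and that of the methoxy member by +2.9 kcal/mol: the difference stays at -6.9 kcal/mol, the same to the tenth. For this class the count runs over 263 pairs, which draw on 257 reactions: by size, reaction energies shift by 3.1 kcal/mol in the median and differences change by 0.3 kcal/mol; eight in ten differences change by no more than 0.7 kcal/mol; ranking is possible in the gas phase for 197 pairs: in the conductor-like model of toluene the ranking comes out the same in 191, opposite in none, too close to call in 6; this pair was itself counted for the class. Given a further pair from this class, take the difference in the conductor-like model of toluene to be its value in the gas phase: within 0.7 kcal/mol of that value eight times out of ten; of the 197 ranked pairs the ranking survives in 191; one reaction energy alone shifts by 3.1 kcal/mol in the median, at least double the 0.3 kcal/mol of a difference; whether the continuum model is right in itself, these counts do not say. The rule holds exactly here: the difference is the same to the tenth at both settings; in the gas phase as in the conductor-like model of toluene, the lower reaction energy belongs to the methoxy member.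

How often such an estimate holds was counted on some computed cases of the class; for further cases it may hold less often.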